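`O=[C:6]1[O:5][CH2:4][C@@H:9]1O`

Notes to self on the bonds that change: C9-C6 breaks and C4-O5 breaks. That takes apart the ring of `O=[C:6]1[O:5][CH2:4][C@@H:9]1O`, a ring of four atoms as drawn, made of C6, O5, C4 and C9. C6 carries the carbonyl oxygen outside the ring, C9 carries the hydroxyl group, and C4 is a methylene. The two other bonds of that ring are kept. C9-C4 rises to a double bond, which gives the enol `C=CO`. O5-C6 rises to a double bond, which gives `O=C=O`. The whole step reads `O=[C:6]1[O:5][CH2:4][C@@H:9]1O>>O[CH:9]=[CH2:4].O=[C:6]=[O:5]`. At the saddle point the reacting atoms form a ring of four atoms.

The saddle point and the minima on both sides of it were optimised at one level only, B3LYP-D3(BJ)/def2-SVP. The two other levels are single points on those structures. For the bookkeeping of the energies: the level is B3LYP-D3(BJ)/def2-SVP in the gas phase and the energies are given in electronic energy, unless something else is named; a barrier is counted from the minimum at the reactant end of the path.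

Questions I want answered before I quote a barrier for this step anywhere. What does the choice of level do to the number? Which way does each change of level go, and by how much? How high is the barrier at each of the three levels? And what does the reaction energy come to at each?

Shifts come ahead of the barriers, one level and then the other. For the single points at M06-2X/def2-TZVP, in electronic energy in the gas phase, the change from B3LYP-D3(BJ)/def2-SVP to M06-2X/def2-TZVP//B3LYP-D3(BJ)/def2-SVP raises the barrier, counted from the minimum at the reactant end of the path, by 5.5 kcal/mol. For the single points at ωB97M-V/def2-TZVP, in electronic energy in the gas phase, the change from B3LYP-D3(BJ)/def2-SVP to ωB97M-V/def2-TZVP//B3LYP-D3(BJ)/def2-SVP raises the barrier, counted from the minimum at the reactant end of the path, by 4.2 kcal/mol.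

Now the barriers themselves, same order of levels: with the saddle point and the minima on both sides kept as optimised at B3LYP-D3(BJ)/def2-SVP, the barrier in electronic energy above the minimum at the reactant end of the path in the gas phase comes to 38.4 kcal/mol at B3LYP-D3(BJ)/def2-SVP, 43.9 kcal/mol at M06-2X/def2-TZVP and 42.5 kcal/mol at ωB97M-V/def2-TZVP.

The reaction energies get a paragraph of their own, in the same order. The geometry's own level yields a reaction energy in electronic energy between the minima at the two ends of the path at B3LYP-D3(BJ)/def2-SVP in the gas phase that comes to -21.8 kcal/mol. Next in line is a reaction energy in electronic energy between the minima at the two ends of the path at M06-2X/def2-TZVP//B3LYP-D3(BJ)/def2-SVP in the gas phase that comes to -19.7 kcal/mol. The third entry is a reaction energy in electronic energy between the minima at the two ends of the path at ωB97M-V/def2-TZVP//B3LYP-D3(BJ)/def2-SVP in the gas phase that comes to -18.9 kcal/mol.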